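What actually changes in this step, atom by atom, and what can I say about its barrier? Let us begin with the drawing, and with which groups sit on or next to the reacting atoms: `CC(C)/[CH:3]=[S+:1]/[O-:2].C[C:7](c1ccco1)=[CH2:5]>>CC(C)[C@H:3]1[S:1][O:2][CH2:5][C@@:7]1(C)c1ccco1`.

As drawn, from left to right, this step is a 1,3-dipolar cycloaddition of a sulfine (a thiocarbonyl oxide) to an alkene.

The molecule on the left, `CC(C)/[CH:3]=[S+:1]/[O-:2]`, has a chain of three heavy atoms: C3, S1 and O2. C3 bears one hydrogen and an isopropyl group, and it is doubly bonded to S1. S1 carries the formal positive charge, and O2, at the other end of the chain, carries the formal negative charge. Its partner, `[CH2:5]=[C:7](C)c1ccco1`, has a carbon-carbon double bond between C5 and C7. C5 is a bare methylene end. C7 bears a methyl group and a furan ring, attached through the ring carbon next to the ring oxygen.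

The two ends of the chain now meet the two ends of this double bond. Two bonds form. The new C3-C7 bond joins the two substituted carbons, and the new O2-C5 bond ties the oxygen to the methylene end. C3-S1 drops to a single bond, and C7-C5 drops to a single bond. At the calculated saddle point, the reacting atoms form a ring of five atoms, and the shape is exo. Endo and exo go by the alkene's methyl group here, and not by its aryl group.

The product, `CC(C)[C@H:3]1[S:1][O:2][CH2:5][C@@:7]1(C)c1ccco1`, is neutral as drawn, and its new feature is a saturated ring with sulfur and oxygen side by side. C3 is now a stereocentre carrying its hydrogen and isopropyl group, C7 is a quaternary stereocentre carrying the methyl group and the furan ring, and C5 is a ring methylene.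

Both barriers are electronic energies in the gas phase, counted from the separated molecules, on geometries from B3LYP-D3(BJ)/def2-SVP.

This step's barrier reads 21.9 kcal/mol at B3LYP/def2-SVP and 8.7 kcal/mol at B3LYP-D3(BJ)/def2-SVP, a move by -13.2 kcal/mol.

In its class, 423 steps computed alike, the same change comes to -10.3 kcal/mol in the median and to between -12.4 kcal/mol and -8.1 kcal/mol in eight of ten: this step lies under the lower end of that span.

The barrier at B3LYP/def2-SVP with the class's median added came within 2.2 kcal/mol of the barrier at B3LYP-D3(BJ)/def2-SVP in eight of ten or more of these steps: allow for as much on a next step of the class.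

For this step the sum did not come within the allowance: 11.6 kcal/mol, 2.9 kcal/mol from its barrier at B3LYP-D3(BJ)/def2-SVP. A basis as small as def2-SVP describes oxidised sulfur poorly. On the same geometries the more reliable ωB97M-V/def2-TZVP gives this step a barrier of 20.7 kcal/mol.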